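Keep this reaction in front of you, labels and all: `Fc1c(F)c(F)c([N:8]=[N+:1]=[N-:3])c(F)c1F.C/[CH:4]=[CH:9]/[N+](=O)[O-]>>C[C@@H:4]1[N:3]=[N:1][N:8](c2c(F)c(F)c(F)c(F)c2F)[C@H:9]1[N+](=O)[O-]`.

Two bonds have to be made, N8-C9 and N3-C4; you can read both off by following the labels across the arrow. Nothing drawn on the left is cut in two. What you do see is that N8-N1 drops to a single bond, and that C9-C4 drops to a single bond. Now see who carries what. On the left, three nitrogens form a chain, N8, N1, N3, and N8 is the one attached to the ring with five fluorines. N3 is the open end of that chain. In the other partner, C4 carries the methyl group and C9 carries the nitro group, and each of these two carbons also has one hydrogen. Trace the new links on the right. N8, with its fluorinated ring, is joined to C9, the carbon with the nitro group, and N3 is joined to C4, the carbon with the methyl group. Walk round the drawn product and you count five ring atoms: N8, N1, N3, C4, C9. N1 is bonded to N8 and N3 on both sides of the arrow. The methyl group, the nitro group and the fluorinated ring each stay on the atom where they started.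

The step drawn here, read from left to right, is a 1,3-dipolar cycloaddition of an azide to an alkene.

We can now walk the path from the reactant end toward the product end, and you will ask your questions as we reach them. Two conventions come along with us. For the whole walk, the setting, unless another is named: electronic energy, B3LYP-D3(BJ)/def2-SVP, the gas phase, with a barrier measured from the complex of the two partners. Throughout, by bond order is meant the Wiberg bond order in the IAO basis.

Put your eye on the pairs N8 with C9 and N3 with C4. In the calculation, 2% into the stretch of the path in which the bonds change, the electronic energy at B3LYP-D3(BJ)/def2-SVP in the gas phase stands at 9.1 kcal/mol above the complex of the two partners; N8-C9 is 2.54 Å long (bond order 0.05), N3-C4 is 2.50 Å long (0.07).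

Where does the transition state lie? The transition state comes at 44% of the stretch of the path in which the bonds change.

How high is the barrier there? In the calculation the climb comes out as a barrier of 20.1 kcal/mol at B3LYP-D3(BJ)/def2-SVP in the gas phase, in electronic energy, above the complex of the two partners. Right beside it stands a barrier of 24.0 kcal/mol at ωB97M-V/def2-TZVP//B3LYP-D3(BJ)/def2-SVP in the gas phase, in electronic energy, above the complex of the two partners.

Is this transition state early or late? Early or late is judged here by the bond orders: on average the two forming bonds have come 38% of their way at the transition state (early under 40%, late over 60%), which makes it early; the place on the way, in per cent of the stretch, is a second measure. Along the path the bonds change in one stage.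

Look again at N8-C9 and N3-C4. Next on the path, 50% into the stretch of the path in which the bonds change, the electronic energy at B3LYP-D3(BJ)/def2-SVP in the gas phase stands at 19.7 kcal/mol above the complex of the two partners; N8-C9 is 2.10 Å long (bond order 0.37), N3-C4 is 1.93 Å long (0.53).

From the point at 50% of that stretch the energy has 37.5 kcal/mol yet to fall to the minimum at the product end of the path. The calculation gives a -17.8 kcal/mol reaction energy at B3LYP-D3(BJ)/def2-SVP in the gas phase, in electronic energy, between the minima at the two ends of the path.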